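At the reactant end of the path, `C[C@H:4]1[C:7](=O)[CH:3]=[C:6]1c1cccc(C#N)c1` is a closed ring of four carbon atoms: C4 is bonded to C7 and C6, and C3 is bonded to C7 and C6. C7 is the carbonyl carbon, with its oxygen doubly bonded. C4 carries a methyl group and a hydrogen and is a stereocentre. C3 carries one hydrogen. C6 carries a benzene ring, and that benzene ring bears a cyano group in the meta position. C3 and C6 share the one carbon-carbon double bond of the four-membered ring.

The step as drawn is `C[C@H:4]1[C:7](=O)[CH:3]=[C:6]1c1cccc(C#N)c1>>C/[CH:4]=[C:6](\c1cccc(C#N)c1)[CH:3]=[C:7]=O`. As drawn, from left to right, this step is an electrocyclic ring opening of a cyclobutenone to a vinylketene. Reading the two sides atom by atom, C7-C4 breaks and the ring is gone. The other three ring bonds stay, and the drawing changes each of them: C3-C6 drops to a single bond, C6-C4 rises to a double bond, and C7-C3 rises to a double bond. On the product side C7 has double bonds to C3 and to its oxygen, and an open chain runs from the methyl group through C4, C6 and C3 to C7. The methyl group stays on C4, and the benzene ring with its cyano group stays on C6.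

Heights and places along the path are for the calculation to give. The level here is B3LYP-D3(BJ)/def2-SVP in the gas phase and the kind of energy electronic energy, save where another is named; a barrier is measured from the minimum at the reactant end of the path. Bond orders are Wiberg bond orders in the IAO basis. Along the path the bonds change in one stage.

The bond to look at is C7-C4, which joins the carbonyl carbon to the carbon with the methyl group. 5% into the stretch of the path in which the bonds change, the electronic energy at B3LYP-D3(BJ)/def2-SVP in the gas phase stands at 11.3 kcal/mol above the minimum at the reactant end of the path; C7-C4 is 1.67 Å long (bond order 0.85).

How high is the barrier to breaking C7-C4? The calculation gives a 24.8 kcal/mol barrier in electronic energy above the minimum at the reactant end of the path at B3LYP-D3(BJ)/def2-SVP in the gas phase; beside it stands a 27.7 kcal/mol barrier in electronic energy above the minimum at the reactant end of the path at ωB97M-V/def2-TZVP//B3LYP-D3(BJ)/def2-SVP in the gas phase.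

Where does the transition state lie? The transition state comes at 52% of the stretch of the path in which the bonds change.

How far has the breaking bond changed at the transition state? At the transition state the breaking bond stands at 56% of its change in bond order; under 40% counts as early and over 60% as late, so it is central; the per cent of the stretch measures something else, the place on the way.

At what place on the stretch does C7-C4 reach the middle of its change? C7-C4 reaches half of its change at 48% of the stretch of the path in which the bonds change.

The atoms to look at now are C7 and C4, the two ends of the breaking bond. 52% into the stretch of the path in which the bonds change, the electronic energy at B3LYP-D3(BJ)/def2-SVP in the gas phase stands at 24.8 kcal/mol above the minimum at the reactant end of the path; C7-C4 is 2.09 Å long (bond order 0.43). The path goes on beyond the point at 52% of that stretch: the energy there is still 23.6 kcal/mol above the minimum at the product end of the path. The step comes with a 1.2 kcal/mol reaction energy in electronic energy between the minima at the two ends of the path at B3LYP-D3(BJ)/def2-SVP in the gas phase.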